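`CC(C)/[CH:1]=[S+:9]/[O-:3].C[C:8](c1ccoc1)=[CH2:7]`

What does "the barrier" of a step mean, when one saddle point can be quoted as several numbers? The ring of atoms in which the bonds change has five members, C1, S9, O3, C8 and C7, in the reaction `CC(C)/[CH:1]=[S+:9]/[O-:3].C[C:8](c1ccoc1)=[CH2:7]>>CC(C)[C@@H:1]1[S:9][O:3][C@@:8](C)(c2ccoc2)[CH2:7]1`. The step drawn here, read from left to right, is a 1,3-dipolar cycloaddition of a sulfine (a thiocarbonyl oxide) to an alkene.

On the left, C1 carries the isopropyl group and a double bond to S9. S9 bears a formal positive charge and O3 a formal negative charge. In the alkene, C7 is the methylene end, while C8 carries a methyl group and the furan ring. Two bonds form, C1-C7 and O3-C8. C1-S9 drops to a single bond, and C7-C8 drops to a single bond. The shape of the transition state is endo, with methyl as the reference group.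

Three questions stay open. How high does the saddle point stand above the separated molecules? How does that height respond when the geometries stay and the method for the energy changes? Where does the step end?

As a convention, barriers are counted from the separated molecules; unless something else is named they are given in electronic energy, in the gas phase, at ωB97M-V/def2-TZVP//B3LYP-D3(BJ)/def2-SVP. In the calculation, this saddle point has a 17.4 kcal/mol barrier in electronic energy above the separated molecules at ωB97M-V/def2-TZVP//B3LYP-D3(BJ)/def2-SVP in the gas phase.

Now the same structures go through the other methods. The barrier in electronic energy above the separated molecules in the gas phase, always with the saddle point and the minima on both sides as optimised at B3LYP-D3(BJ)/def2-SVP, comes to 6.4 kcal/mol at B3LYP-D3(BJ)/def2-SVP, 14.0 kcal/mol at B3LYP-D3(BJ)/def2-TZVP, 16.9 kcal/mol at M06-2X/def2-TZVP and 17.4 kcal/mol at ωB97M-V/def2-TZVP. Set against the level of the geometries themselves, going from B3LYP-D3(BJ)/def2-SVP to B3LYP-D3(BJ)/def2-TZVP//B3LYP-D3(BJ)/def2-SVP, in electronic energy in the gas phase, raises the barrier, counted from the separated molecules, by 7.6 kcal/mol. In the same comparison, going from B3LYP-D3(BJ)/def2-SVP to M06-2X/def2-TZVP//B3LYP-D3(BJ)/def2-SVP, in electronic energy in the gas phase, raises the barrier, counted from the separated molecules, by 10.5 kcal/mol.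

The path leads to `CC(C)[C@H:1]1[CH2:7][C@:8](C)(c2ccoc2)[O:3][S:9]1`. In this product S9 is bonded to C1 and O3, and C8 carries O3, the methyl group and the furan ring. The step shows a reaction energy of -29.6 kcal/mol in electronic energy between the minima at the two ends of the path at B3LYP-D3(BJ)/def2-SVP in the gas phase. The step has a reaction energy of -26.2 kcal/mol in electronic energy between the minima at the two ends of the path at ωB97M-V/def2-TZVP//B3LYP-D3(BJ)/def2-SVP in the gas phase.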